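`C[B:1](C)[C@H:7]1[CH:5]=[CH:3][CH:8]=[C:4]1C1CC1>>C[B:1](C)[C@@H:5]1[CH:7]=[C:4](C2CC2)[CH:8]=[CH:3]1`

`C[B:1](C)[C@H:7]1[CH:5]=[CH:3][CH:8]=[C:4]1c1cccc(C#N)c1>>C[B:1](C)[C@@H:5]1[CH:7]=[C:4](c2cccc(C#N)c2)[CH:8]=[CH:3]1`

Taken from left to right as drawn, the one reaction is a [1,5]-sigmatropic shift of a boryl group around a cyclopentadiene ring and so is the other.

The one change between the two structures is the group on C4: a cyclopropyl ring in the cyclopropyl member, a 3-cyanophenyl ring in the 3-cyanophenyl member. On the left-hand side of each reaction stands a cyclopentadiene that carries a dimethylboryl group. Its ring has five carbon atoms. The boron atom B1 is bonded to C7, the one ring carbon with four single bonds, and the ring's double bonds lie between C5 and C3 and between C8 and C4. On the right-hand side stands a cyclopentadiene in which B1 is bonded to C5. In both members, B1-C5 forms and B1-C7 breaks. In the ring, C7-C4 and C3-C8 each rise to a double bond, and C5-C3 and C8-C4 each drop to a single bond. The varied group is bonded to C4 on each side, and C4 is itself an atom with ring bonds that change. On the left-hand side, C4 is the direct neighbour of C7, the carbon that holds B1. On the right-hand side, C4 has no bond to C5, the carbon that holds B1, and C7 stands between the two.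

Structures are not part of the comparison: reactants and products are the gas-phase ones in both media; lower means further towards the negative; at 1.0 kcal/mol or less apart, two reaction energies are too close to call; neither the kind of energy nor the level changes: each number is an electronic reaction energy at B3LYP-D3(BJ)/def2-SVP; either member's reaction energy is a difference between the reactant and the product, each at its lowest located minimum: right-hand side less left-hand side.

The reaction energies in the gas phase are 1.1 kcal/mol (the cyclopropyl member) and 2.6 kcal/mol (the 3-cyanophenyl member); the two differ by 1.5 kcal/mol, with the cyclopropyl member the lower.

In a conductor-like polarizable continuum model of toluene the cyclopropyl member shows a reaction energy of 1.2 kcal/mol, the 3-cyanophenyl member one of 2.7 kcal/mol; the difference comes to 1.5 kcal/mol, and the lower value belongs to the cyclopropyl member.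

The 3-cyanophenyl member's reaction energy less the cyclopropyl member's equals the energy of an exchange on paper, in which the 3-cyanophenyl member's reaction runs forwards and the cyclopropyl member's backwards.

From the gas phase to the conductor-like model of toluene, +0.1 kcal/mol is the shift of the cyclopropyl member's reaction energy and +0.1 kcal/mol that of the 3-cyanophenyl member's; the difference is +1.5 kcal/mol both times: unchanged to the tenth.

Within the class (65 counted pairs from 50 reactions), one reaction energy shifts by 0.1 kcal/mol and a pair's difference by 0.2 kcal/mol (median sizes); in eight pairs out of ten the difference changes by 0.4 kcal/mol at most; ranking is possible in the gas phase for 47 pairs: in the conductor-like model of toluene the ranking comes out the same in 46, opposite in none, too close to call in 1; this pair was itself counted.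

On a further pair from this class, the difference in the gas phase is kept as the estimate in the conductor-like model of toluene, with 0.4 kcal/mol either way covering eight cases out of ten; the ranking is kept in 46 of 47 ranked pairs; here the difference is no steadier than a single reaction energy, whose median shift is 0.1 kcal/mol against 0.2 kcal/mol; what is measured is the change of medium, not the error of the continuum model.

The rule holds exactly here: the difference is the same to the tenth at both settings; the ranking is the same both times: the cyclopropyl member lies lower in the gas phase and in the conductor-like model of toluene.

How often such an estimate holds was counted on some computed cases of the class; for further cases it may hold less often.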